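`CC(C)[C:8]1=[CH:9][CH2:7][C:4]1=O`

Start with what hangs on the ring. An isopropyl group sits on C8, and C8 carries nothing else besides its ring bonds. C8 is joined by a double bond to C9, which bears one hydrogen. On its other side C8 is joined to C4, the carbonyl carbon, whose oxygen is the only heteroatom in the molecule. The carbonyl thus sits right next to the alkene carbon with the isopropyl group. C7 is a plain methylene between C9 and C4, with two hydrogens and no other group. These four carbons, C4, C7, C8 and C9, make up a four-membered ring.

The step as drawn is `CC(C)[C:8]1=[CH:9][CH2:7][C:4]1=O>>CC(C)[C:8]([CH:9]=[CH2:7])=[C:4]=O`.

As drawn, from left to right, this step is an electrocyclic ring opening of a cyclobutenone to a vinylketene.

Now read the two sides against each other. The atoms stay the same, so the two structures are isomers. C4-C7 breaks, and the ring is gone. C4-C8 rises to a double bond, C9-C7 rises to a double bond, and C8-C9 drops to a single bond. On the right C4 carries its oxygen in a chain of two double bonds. C7 has become the methylene end of a vinyl group, C9 keeps its one hydrogen, and the isopropyl group still sits on C8.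

What would one guess from these drawings alone? The forecaster reasoned that the double bonds would shift continuously as C4-C7 stretched. It concluded that the path would run in one stage through a single transition state. The forecaster thought that a ketene would be high in energy. That should place the transition state late on the path. The forecaster reasoned that the hydrogens on C7 would give the opening no help. It guessed a barrier figure on those lines.

Three questions go along on the walk: how high the top is, where on the path the top lies, and how many stages the path has. Now to the calculation. The level is B3LYP-D3(BJ)/def2-SVP in the gas phase and the energies are given in electronic energy, unless something else is named; a barrier is counted from the minimum at the reactant end of the path. By bond order is meant the Wiberg bond order in the IAO basis.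

The bond to keep an eye on is the one that has to break. At 23% of the stretch of the path in which the bonds change the electronic energy at B3LYP-D3(BJ)/def2-SVP in the gas phase is 15.5 kcal/mol above the minimum at the reactant end of the path, with C4-C7 at 1.83 Å (bond order 0.78).

Where does the transition state lie? The transition state lies at 57% of the stretch of the path in which the bonds change. The blind forecast that the transition state would be late does not hold: judged by how far the bond changes have come, the transition state is central. At what point does the breaking bond pass its midway mark? C4-C7 reaches half of its change at 53% of the stretch of the path in which the bonds change. And what does that bond look like at the top? At 57% of the stretch of the path in which the bonds change the electronic energy at B3LYP-D3(BJ)/def2-SVP in the gas phase is 27.3 kcal/mol above the minimum at the reactant end of the path, with C4-C7 at 2.12 Å (bond order 0.44).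

How high is that top? The climb comes out as a 27.3 kcal/mol barrier in electronic energy above the minimum at the reactant end of the path at B3LYP-D3(BJ)/def2-SVP in the gas phase. Next to that comes a 30.2 kcal/mol barrier in electronic energy above the minimum at the reactant end of the path at ωB97M-V/def2-TZVP//B3LYP-D3(BJ)/def2-SVP in the gas phase. On the height of the climb, the blind forecast of 32.0 kcal/mol for the barrier in electronic energy above the minimum at the reactant end of the path at B3LYP-D3(BJ)/def2-SVP in the gas phase was 4.7 kcal/mol too high.

Now the shape of the path. The blind forecast that the path would run in one stage holds: the path runs in one stage.

Past the top, come back to the same bond. At 99% of the stretch of the path in which the bonds change the electronic energy at B3LYP-D3(BJ)/def2-SVP in the gas phase is 13.7 kcal/mol above the minimum at the reactant end of the path, with C4-C7 at 2.46 Å (bond order 0.11). At 99% of that stretch the path is not yet at its end: the energy there lies 12.8 kcal/mol above the minimum at the product end of the path. The step comes out with a reaction energy of 0.9 kcal/mol in electronic energy between the minima at the two ends of the path at B3LYP-D3(BJ)/def2-SVP in the gas phase.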